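Student: How high is the barrier when the amidine carbon moves from one end of the three-carbon unit to the other, and what does the transition state look like?

Tutor: Let us begin with what a forecaster thought who saw only the drawn structures. The forecaster pictured a shift of a carbon group across an allylic three-carbon unit, with the migrating carbon bonded in part to both ends at once. It reasoned that the orbital match for such a shift would be poor, so the transition state should sit high above the reactant. The forecaster argued that the two nitrogens on the migrating carbon would spread out any radical or cationic character arising there. It thought that the amino groups on the three-carbon unit would push electron density into it, and that this would steady the ends as the bonds reorganise. The barrier was therefore expected to come down from what an unactivated alkyl shift would cost, yet it was expected to stay large. For the geometry, the forecaster expected the migrating carbon to stand roughly equally distant from both ends, with both partial bonds stretched beyond a normal single bond. It guessed the breaking bond to be slightly the shorter one, since it thought the step would be mildly exothermic. The forecaster concluded that the geometry should lie nearly symmetrically between the two minima, so the transition state should be central.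

Now the structures themselves. The reactant is `[H]/N=[C:2](/N)[CH:6](N)[C:5](N)=[CH2:7]` and the product is `[H]/N=[C:2](/N)[CH2:7]/[C:5](N)=[CH:6]/N`. C2 is the amidine carbon, bearing an imine nitrogen and an amino group. In the reactant it is attached to C6, which carries an amino group and is joined to C5. C5 carries another amino group and a double bond to the methylene carbon C7. In this step C7-C2 forms and C2-C6 breaks. C5-C6 rises to a double bond, and C7-C5 drops to a single bond. The reacting atoms C2, C6, C5 and C7 form a ring of four atoms at the transition state.

Take the new bond to start with. The optimised saddle point has C7-C2 measuring 1.81 Å at the transition state, and the same bond ends as C7-C2 measuring 1.53 Å at the product end of the path. The blind forecast of 2.25 Å for C7-C2 at the transition state is 0.44 Å longer than the calculated value. The bond that is given up starts as C2-C6 measuring 1.54 Å at the reactant end of the path, and the saddle point shows C2-C6 measuring 1.76 Å at the transition state. On this distance, the forecast of 2.15 Å for C2-C6 is 0.39 Å longer than the calculated value.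

How far have the two bonds come at that point? A word on definitions: charges are IAO charges and bond orders are Wiberg bond orders in the IAO basis, at B3LYP-D3(BJ)/def2-SVP. In these terms C7-C2 stands at 64% of its change in bond order at the transition state, while C2-C6 stands at 35% of its change in bond order. Over the pair, on average the two forming and breaking bonds stand at 49% of their change in bond order. As for where the saddle point lies along the path, the blind forecast that the transition state would be central holds: the transition state is central.

That leaves your question about the height. The convention is this: unless something else is named, an energy here is an electronic energy at ωB97M-V/def2-TZVP on geometries from B3LYP-D3(BJ)/def2-SVP in the gas phase, and a barrier is counted from the minimum at the reactant end of the path. The calculation finds a barrier in electronic energy above the minimum at the reactant end of the path at ωB97M-V/def2-TZVP//B3LYP-D3(BJ)/def2-SVP in the gas phase that comes to 69.9 kcal/mol. The blind forecast of 42.0 kcal/mol for the barrier in electronic energy above the minimum at the reactant end of the path at ωB97M-V/def2-TZVP//B3LYP-D3(BJ)/def2-SVP in the gas phase lies 27.9 kcal/mol under the calculated value.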